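`O=C(C(F)(F)F)[C@@H:4]1[CH2:1][C@@H:2]2[CH:9]=[CH:6][C@H:8]1[CH:3]=[CH:10]2>>O=C(C(F)(F)F)[CH:4]=[CH2:1].[cH:2]1[cH:9][cH:6][cH:8][cH:3][cH:10]1`

`CC(=O)N(C)[C@@H:4]1[CH2:1][C@H:2]2[CH:9]=[CH:6][C@@H:8]1[CH:3]=[CH:10]2>>CC(=O)N(C)[CH:4]=[CH2:1].[cH:2]1[cH:9][cH:6][cH:8][cH:3][cH:10]1`

The two reactions shown share their class: either one, taken from left to right as drawn, is a retro-Diels-Alder loss of an alkene from a bicyclooctadiene to an arene.

Both reactions share one core. Each left-hand side holds a single molecule, a bicyclooctadiene in which three bridges link the bridgehead carbons C2 and C8: C1 with C4, C9 with C6, and C10 with C3. Each right-hand side holds two molecules, benzene and a substituted alkene. In both reactions the bonds C2-C1 and C8-C4 are gone on the right-hand side, and C4-C1 rises to a double bond. The atoms C2, C9, C6, C8, C3 and C10 make up the six-membered ring of benzene: there C2-C9, C2-C10, C6-C8 and C8-C3 gain double-bond character, and the drawn double bonds C9-C6 and C3-C10 become ring bonds of the arene.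

The one group that is changed stands on C4. In the trifluoroacetyl member it is joined to C4 through its carbonyl carbon, in the acetyl(methyl)amino member through its nitrogen. On the left-hand side it therefore sits directly on an atom whose bonds change, at one end of C8-C4. On the right-hand side it sits on C4 of the alkene, at one end of the double bond C4-C1.

Which member has the lower, that is the more negative, reaction energy is said only for differences above 1.0 kcal/mol; both reaction energies are defined alike: the difference between the separate, relaxed molecules of the two sides, with the left-hand side subtracted; the four reaction energies are computed at B3LYP-D3(BJ)/def2-SVP for the gas phase; neither kind of energy has structures of its own: structures and harmonic frequencies are those of B3LYP-D3(BJ)/def2-SVP; each free energy is that of ideal gases at 1 atm and 298.15 K; where one molecule becomes two, vibration is traded for the free motion of a further molecule, and the entropy so gained puts the reaction energy in free energy below the electronic one.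

Taken in electronic energy, the reaction energy is -5.1 kcal/mol in the trifluoroacetyl member's case and -12.2 kcal/mol in the acetyl(methyl)amino member's; the acetyl(methyl)amino member's reaction energy is the lower of the two, by 7.1 kcal/mol.

In free energy the trifluoroacetyl member shows a reaction energy of -21.3 kcal/mol, the acetyl(methyl)amino member one of -27.5 kcal/mol; the acetyl(methyl)amino member's reaction energy is the lower of the two, by 6.2 kcal/mol.

The difference, the acetyl(methyl)amino member's reaction energy less the trifluoroacetyl member's, is what a formal exchange would cost or give: the acetyl(methyl)amino member's reaction forwards together with the trifluoroacetyl member's backwards.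

The trifluoroacetyl member's reaction energy shifts by -16.2 kcal/mol between electronic energy and free energy; the acetyl(methyl)amino member's shifts by -15.3 kcal/mol: the difference goes from -7.1 kcal/mol to -6.2 kcal/mol, a change of 0.9 kcal/mol.

From 79 reactions of this class 74 pairs were formed and counted: 0.2 kcal/mol is the median size of a difference's change, 16.3 kcal/mol that of a reaction energy's shift; in eight pairs out of ten the change is 0.7 kcal/mol or less; a lower member can be named in electronic energy in 34 pairs: in free energy the same member is lower in 32, the other in none, and the call is too close in 2; the pairs counted for the class include this pair.

In the case of one more pair from this class, the difference in free energy can be put equal to the one in electronic energy, a rule that is off by 0.7 kcal/mol or less eight times out of ten; of the 34 ranked pairs the ranking survives in 32; one reaction energy alone shifts by 16.3 kcal/mol in the median, at least double the 0.2 kcal/mol of a difference; the 0.7 kcal/mol reflects how the differences scatter, not how accurate the harmonic treatment is.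

This pair: a change of 0.9 kcal/mol in the difference, outside the 0.7 kcal/mol that covers eight pairs in ten; the acetyl(methyl)amino member stays the lower member, in electronic energy and in free energy.

How often such an estimate holds was counted on some computed cases of the class; for further cases it may hold less often.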